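`CC[C@@H]1[C@@H]([N+](=O)[O-])[C@@H:8]2[CH:9]=[CH:3][C@H:4]1[C:5](=O)[O:7]2`

Next to C8 stands the carbon with the nitro group, and next to C4 stands the carbon with the ethyl group. C8 carries O7 and one hydrogen; C4 carries C5 and one hydrogen, and C5 carries a carbonyl oxygen. The step as drawn is `CC[C@@H]1[C@@H]([N+](=O)[O-])[C@@H:8]2[CH:9]=[CH:3][C@H:4]1[C:5](=O)[O:7]2>>O=[C:5]=[O:7].CC[C@@H]1[C@@H]([N+](=O)[O-])[CH:8]=[CH:9][CH:3]=[CH:4]1`. As drawn, from left to right, this step is a retro-Diels-Alder loss of carbon dioxide from the bicyclic adduct of a 2-pyrone and an alkene.

What is the reactant? It has three bridges between C8 and C4: the alkene carbons C9 and C3, the ester atoms O7 and C5, and the two saturated carbons that bear the nitro and ethyl groups.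

What stands on the product side? There are two molecules. One is carbon dioxide, made up of C5, O7 and the carbonyl oxygen. The other is a six-membered carbon ring with two double bonds, and it bears the nitro and ethyl groups on neighbouring saturated carbons.

Which bonds are gone, and which are new? C4-C5 breaks and C8-O7 breaks. No pair of atoms is joined on the product side that stood apart on the reactant side. O7-C5 rises to a double bond. C4-C3 rises to a double bond, C9-C8 rises to a double bond, and C3-C9 drops to a single bond.

Both levels are run on one set of geometries, from B3LYP-D3(BJ)/def2-SVP; by reaction energy is meant the difference between the separate, relaxed molecules of the two sides; the comparison is of electronic energies in the gas phase. At M06-2X/def2-TZVP this step's reaction energy is -4.5 kcal/mol; at ωB97M-V/def2-TZVP it is -2.9 kcal/mol; the shift is +1.6 kcal/mol. In this class, with 384 steps counted, the median shift is +1.8 kcal/mol and eight of ten fall between +1.4 kcal/mol and +2.4 kcal/mol; this step, one of those counted, lies inside that span. For a further step of this class, the reaction energy at ωB97M-V/def2-TZVP is estimated as the one at M06-2X/def2-TZVP plus 1.8 kcal/mol, usually to within 0.6 kcal/mol, as far as that span reaches from the median; that margin is on the change of level alone. Worked on this step, -4.5 kcal/mol plus 1.8 kcal/mol makes -2.7 kcal/mol, where ωB97M-V/def2-TZVP gives -2.9 kcal/mol; the difference, 0.2 kcal/mol, is inside the margin.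

How often such an estimate holds was counted on some computed cases of the class; for further cases it may hold less often.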